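`C[C:8](C)=[C:7](N)[CH:6]=[C:4]=[NH:1]`

Two methyl groups sit on C8, an amino group on C7, one hydrogen on C6 and one hydrogen on N1, at the end of the chain, in the step `C[C:8](C)=[C:7](N)[CH:6]=[C:4]=[NH:1]>>[H]/[N:1]=[C:4]1/[CH:6]2[C:7]1(N)[C:8]2(C)C`. The steps of one class all share one pattern of changing bonds between the same elements; in this step two carbon-carbon bonds form and two carbon-carbon double bonds become single bonds; the members are steps that start from one molecule, taken from a public data set and computed anew. The sorting looks at the changing bonds and at which of them share an atom, at nothing beyond in the molecule; the members hold up to 9 non-hydrogen atoms.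

What is the starting molecule? It is an open chain with no ring, running through four carbons to a nitrogen. C8 is double-bonded to C7, C7 is singly bonded to C6, C6 is double-bonded to C4, and C4 is double-bonded to N1. C4 thus carries two double bonds and no other group.

Which bonds change? C7-C4 forms and C8-C6 forms, each joining two carbons that have one carbon between them in the chain. C7-C8 drops to a single bond, and C6-C4 drops to a single bond.

What is new in the product? It has two three-membered carbon rings, one of C4, C6 and C7 and one of C6, C7 and C8, and they share the C7-C6 bond. C7 now bears the amino group and three ring bonds. C6 bears its hydrogen and three ring bonds. C8 bears two ring bonds beside its methyl groups, and C4 bears two ring bonds beside its double bond to N1.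

Geometries from B3LYP-D3(BJ)/def2-SVP; on them electronic energies in the gas phase, barriers from the minimum at the reactant end of the path. This step's barrier is 59.2 kcal/mol at B3LYP-D3(BJ)/def2-SVP and 59.8 kcal/mol at ωB97M-V/def2-TZVP: it moves by +0.6 kcal/mol. Eight of ten of the 53 steps of its class computed alike show a move between -5.1 kcal/mol and +2.6 kcal/mol, with a median of +0.1 kcal/mol: this step lies inside that span. The class's median move is small, +0.1 kcal/mol, so it is the allowance that counts; what carries over to a next step computed alike is the barrier at B3LYP-D3(BJ)/def2-SVP plus the class's median, with an allowance of 5.2 kcal/mol, as an estimate of the barrier at ωB97M-V/def2-TZVP: in the class itself that held for eight of ten or more of the steps. If nothing is added, this step's barrier at B3LYP-D3(BJ)/def2-SVP is 0.6 kcal/mol off the one at ωB97M-V/def2-TZVP; with the median added the sum reads 59.3 kcal/mol and misses by 0.5 kcal/mol: within the allowance. This step is itself among the 53 steps counted.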